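`COC(=O)[C:7]([C:3](C(C)(C)C)=[CH2:2])=[N+:9]=[N-:8]`

Which bonds have to be made and broken among C2, C3, C7, N8 and N9 in `COC(=O)[C:7]([C:3](C(C)(C)C)=[CH2:2])=[N+:9]=[N-:8]>>COC(=O)[C:7]1=[C:3](C(C)(C)C)[CH2:2][N:8]=[N:9]1`?

The step drawn here, read from left to right, is a 1,5-electrocyclisation of a vinyldiazo compound to a 3H-pyrazole.

What is new on the product side? C2-N8 forms, joining two atoms that stand apart in the reactant, at the two ends of an open chain. No pair of bonded atoms comes apart: each bond of the reactant is still drawn in the product, some with another order. C2-C3 drops to a single bond, and C3-C7 rises to a double bond. The double bond from the diazo carbon to the inner nitrogen is drawn as a single bond in the product.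

What is each molecule? The reactant is an open-chain diazo ester with a terminal methylene group, and it carries formal charges: plus on N9, minus on N8. The product carries none. It is a neutral five-membered ring of three carbons and two nitrogens, with a nitrogen-nitrogen double bond.

What sits at the reacting atoms? C7 bears the methyl ester group, C3 bears the tert-butyl group, and C2 bears two hydrogens. N8 and N9 bear no substituent.

Each reaction energy is taken between the reactant and the product, each at its lowest located minimum; both levels are run on one set of geometries, from B3LYP-D3(BJ)/def2-SVP; all energies are electronic energies in the gas phase. The reaction energy of this step is -7.2 kcal/mol at B3LYP-D3(BJ)/def2-SVP, -12.8 kcal/mol at ωB97M-V/def2-TZVP; that is a shift of -5.6 kcal/mol. For this class (97 counted steps), the shift has a median of -6.7 kcal/mol, eight of ten from -7.8 kcal/mol to -5.7 kcal/mol; this step is among those counted and lies over that span. As to a further step of the class, the estimate of the reaction energy at ωB97M-V/def2-TZVP is the value at B3LYP-D3(BJ)/def2-SVP less 6.7 kcal/mol, allowing 1.1 kcal/mol (how far the span above reaches from its median); the margin is on the shift between the two levels alone, not on how accurate either level is. Applied to this step, the rule turns -7.2 kcal/mol into -13.9 kcal/mol (less 6.7 kcal/mol); the calculation at ωB97M-V/def2-TZVP has -12.8 kcal/mol, 1.1 kcal/mol away, inside the margin; a step beyond the span's end nearer the median can still lie inside the margin, which is the span's longer side.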